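`COC(OC)[C@@:8]1(C)[CH2:2][O:4][C:1]1=O`

Both reactants carry a four-membered ring of C8, C2, O4 and C1, with a carbonyl group at C1 and a methylene group at C2. C8 bears a methyl group and the group that varies: dimethoxymethyl in `COC(OC)[C@@:8]1(C)[CH2:2][O:4][C:1]1=O`, cyanomethyl in `C[C@@:8]1(CC#N)[CH2:2][O:4][C:1]1=O`. In each member C8-C1 breaks and C2-O4 breaks, carbon dioxide leaves, and C8-C2 and C1-O4 each rise to a double bond. The varied group sits directly on C8, one of the atoms that loses a bond, and next to C2.

From the structures alone, the forecaster pictured C2-O4 giving way first, with positive charge developing on C2. It reasoned that the group on C8 would act through that charge and through the emerging double bond. The forecaster judged that a cyanomethyl group would withdraw electrons strongly and would raise the energy of the transition state. The dimethoxymethyl group was thought to withdraw less, and the forecaster argued that its oxygen lone pairs could partly offset that pull. The forecaster concluded that the dimethoxymethyl member would have the lower barrier, and it guessed a figure for the gap between the two.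

The level is ωB97M-V/def2-TZVP//B3LYP-D3(BJ)/def2-SVP in the gas phase and the energies are given in electronic energy, unless something else is named; a barrier is counted from the reactant at its lowest located minimum. The blind forecast that the dimethoxymethyl member would have the lower barrier holds: the barrier in electronic energy above the reactant at its lowest located minimum at ωB97M-V/def2-TZVP//B3LYP-D3(BJ)/def2-SVP in the gas phase for the dimethoxymethyl member, 43.0 kcal/mol, is lower than that for the cyanomethyl member, 44.5 kcal/mol. Concerning the size of the gap, the blind forecast of 2.0 kcal/mol for the gap by which the dimethoxymethyl member would lie below the other, both barriers taken in electronic energy above the reactant at its lowest located minimum at ωB97M-V/def2-TZVP//B3LYP-D3(BJ)/def2-SVP in the gas phase, came out 0.5 kcal/mol too large, which counts as a hit. In the calculation, the barrier in electronic energy above the reactant at its lowest located minimum at ωB97M-V/def2-TZVP//B3LYP-D3(BJ)/def2-SVP in the gas phase of the dimethoxymethyl member lies 1.5 kcal/mol below that of the cyanomethyl member.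

The two transition states come next. The varied group stands on C8, and the bond to look at next is C8-C1, then C2-O4. Bond orders are Wiberg bond orders in the IAO basis, at B3LYP-D3(BJ)/def2-SVP. The two members are about the same in the C8-C1 distance, the C2-O4 distance, the share of its change in bond order that C8-C1 has made and the share of its change in bond order that C2-O4 has made, all at the transition state. Within each member, at the transition state of the dimethoxymethyl member, C2-O4 is further along than C8-C1, and C2-O4 is further along than C8-C1 at the transition state of the cyanomethyl member. As for the place of the saddle point on the path, the transition state is central in both members. Where the step ends, the reaction energy in electronic energy between the separate, relaxed molecules of the two sides at ωB97M-V/def2-TZVP//B3LYP-D3(BJ)/def2-SVP in the gas phase for the cyanomethyl member, -11.7 kcal/mol, is lower than that for the dimethoxymethyl member, -9.4 kcal/mol. Finally, the barrier in electronic energy above the reactant at its lowest located minimum at B3LYP-D3(BJ)/def2-SVP in the gas phase for the cyanomethyl member, 40.3 kcal/mol, is higher than that for the dimethoxymethyl member, 38.7 kcal/mol.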